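`CS[C:9](=[S:3])[O:11][C@@H:6](CC#N)[CH3:7]`

A: Here is the starting molecule: `CS[C:9](=[S:3])[O:11][C@@H:6](C)[CH2:4]C#N`. C6 carries O11, a methyl group and a methylene group, and the methylene carbon C4 bears the cyano group. O11 is joined to C9, which also holds the doubly bonded sulfur S3 and a second sulfur with a methyl group.

B: Which hydrogens are on offer to S3?

A: Two kinds sit next to C6: those on the methyl carbon, labelled C7, and those on C4. One path is drawn as `CS[C:9](=[S:3])[O:11][C@@H:6](CC#N)[CH3:7]>>CS[C:9]([SH:3])=[O:11].N#CC[CH:6]=[CH2:7]`. Here H7-S3 forms, H7-C7 breaks and C6-O11 breaks. C7-C6 rises to a double bond, O11-C9 rises to a double bond and C9-S3 drops to a single bond. This is the methyl hydrogen path.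

B: And through C4?

A: The two others are `CS[C:9](=[S:3])[O:11][C@@H:6](C)[CH2:4]C#N>>CS[C:9]([SH:3])=[O:11].C/[CH:6]=[CH:4]\C#N` and `CS[C:9](=[S:3])[O:11][C@@H:6](C)[CH2:4]C#N>>CS[C:9]([SH:3])=[O:11].C/[CH:6]=[CH:4]/C#N`. In both, H4-S3 forms, H4-C4 breaks, C6-O11 breaks, C4-C6 rises to a double bond, O11-C9 rises to a double bond and C9-S3 drops to a single bond. The list of bonds does not differ, and the two go by the alkene each leaves: the methylene hydrogen Z-alkene path and the methylene hydrogen E-alkene path. In the Z-alkene the methyl group and the cyano group stand on the same side of the double bond, in the E-alkene on opposite sides. The reactant drawn for these paths is the mirror image of that drawn for the methyl hydrogen path, but either enantiomer can take any of the paths.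

B: What would one expect from these structures?

A: The forecaster reasoned that the cyano group would make a hydrogen on C4 acidic. It reasoned that partial negative character on C4 would then be stabilized and that the barrier would be lowered. It argued that the forming double bond would be conjugated with the cyano group. The forecaster judged that H7 on C7 would offer neither advantage. The Z-alkene path should suffer an eclipsing interaction between the methyl group and the cyano group, and the Z-alkene should be slightly less stable. The forecaster expected that the E-alkene path would have the lowest barrier, that the Z-alkene path would lie a little above it and that the methyl hydrogen path would be clearly highest. Barriers are counted from the reactant at its lowest located minimum; unless something else is named they are given in electronic energy, in the gas phase, at ωB97M-V/def2-TZVP//B3LYP-D3(BJ)/def2-SVP. The blind forecast that the barriers would rise in the order the methylene hydrogen E-alkene path, the methylene hydrogen Z-alkene path and the methyl hydrogen path holds as far as the calculation tells them apart: in rising order of the barrier in electronic energy above the reactant at its lowest located minimum at ωB97M-V/def2-TZVP//B3LYP-D3(BJ)/def2-SVP in the gas phase: the methylene hydrogen E-alkene path, 42.1 kcal/mol, and the methylene hydrogen Z-alkene path, 42.6 kcal/mol, about the same; the methyl hydrogen path, 46.0 kcal/mol.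

B: What do the transition states look like?

A: The reacting atoms form a ring of six atoms on each path, and the transition state is central in all three paths. By bond order is meant the Wiberg bond order in the IAO basis, at B3LYP-D3(BJ)/def2-SVP. Take the transfer of H7: the optimised structure has 1.80 Å for H7-S3 and 1.25 Å for H7-C7 and 2.10 Å for C6-O11 at the transition state of the methyl hydrogen path. On average the three forming and breaking bonds stand at 47% of their change in bond order.

B: How do the bonds stand against each other there?

A: At the transition state of the methyl hydrogen path, H7-S3 is less advanced than C6-O11, and at the transition state of the methyl hydrogen path, H7-C7 is less advanced than C6-O11.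

B: And the two transfers of H4?

A: One structure has 1.71 Å for H4-S3 and 1.31 Å for H4-C4 and 2.01 Å for C6-O11 at the transition state of the methylene hydrogen Z-alkene path, and on average the three forming and breaking bonds stand at 49% of their change in bond order. The other has 1.71 Å for H4-S3 and 1.31 Å for H4-C4 and 2.01 Å for C6-O11 at the transition state of the methylene hydrogen E-alkene path, and on average the three forming and breaking bonds stand at 51% of their change in bond order.

B: Can those two be told apart by their barriers?

A: The barrier in electronic energy above the reactant at its lowest located minimum at ωB97M-V/def2-TZVP//B3LYP-D3(BJ)/def2-SVP in the gas phase of the methylene hydrogen E-alkene path and that of the methylene hydrogen Z-alkene path lie 0.5 kcal/mol apart, which counts as about the same. The methylene hydrogen E-alkene path and the methylene hydrogen Z-alkene path lie too close to name a winner.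

B: And the transfer of H7 beside them?

A: The barrier in electronic energy above the reactant at its lowest located minimum at ωB97M-V/def2-TZVP//B3LYP-D3(BJ)/def2-SVP in the gas phase of the methyl hydrogen path lies 3.9 kcal/mol above that of the methylene hydrogen E-alkene path.

B: Where do the structures differ?

A: Take the carbon-oxygen bond that breaks: in rising order of the length of C6-O11 at the transition state: the methylene hydrogen E-alkene path, 2.01 Å, and the methylene hydrogen Z-alkene path, 2.01 Å, about the same; the methyl hydrogen path, 2.10 Å. Next, in rising order of the synchronicity at the transition state: the methyl hydrogen path, 0.78; the methylene hydrogen Z-alkene path, 0.88, and the methylene hydrogen E-alkene path, 0.89, about the same.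

B: And the products?

A: In rising order of the reaction energy in electronic energy between the separate, relaxed molecules of the two sides at ωB97M-V/def2-TZVP//B3LYP-D3(BJ)/def2-SVP in the gas phase: the methylene hydrogen Z-alkene path, 12.0 kcal/mol, and the methylene hydrogen E-alkene path, 12.4 kcal/mol, about the same; the methyl hydrogen path, 15.9 kcal/mol.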